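Look at what sits on the reacting atoms in `C[C:3]#[N+:6][S-:7].C1C[C:4](=[O:1])C1>>C[C:3]1=[N:6][S:7][C:4]2(CCC2)[O:1]1`. On the left, a methyl group stands on C3, and C3 is joined to N6, which bears a formal plus charge. N6 carries S7, which bears a formal minus charge. In the other molecule, C4 carries O1 as a carbonyl group. The ring around that carbon has four carbon atoms.

What has to change? C3-O1 forms and S7-C4 forms. O1-C4 drops to a single bond, and C3-N6, drawn triple on the left, is drawn double on the right. Now read the product: its new ring has five atoms, and it shares one carbon with the ring of four.

The step drawn here, read from left to right, is a 1,3-dipolar cycloaddition of a nitrile sulfide to a carbonyl group.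

So how high is the barrier of this step? From where do you count it? And does the number stay the same when you change the method or surround the molecules with a solvent model? Let us fix the convention. Barriers are counted from the separated molecules; unless something else is named they are given in electronic energy, in the gas phase, at ωB97M-V/def2-TZVP//B3LYP-D3(BJ)/def2-SVP. For this step, the calculation gives a 6.4 kcal/mol barrier in electronic energy above the separated molecules at ωB97M-V/def2-TZVP//B3LYP-D3(BJ)/def2-SVP in the gas phase.

Now take the starting point. You have two partners here, so which zero do you want? Start the count at the complex, and the same saddle point has a 15.8 kcal/mol barrier in electronic energy above the complex of the two partners at ωB97M-V/def2-TZVP//B3LYP-D3(BJ)/def2-SVP in the gas phase. How far apart do the two zeros lie? Counted from the complex of the two partners the barrier in electronic energy at B3LYP-D3(BJ)/def2-SVP in the gas phase is 11.0 kcal/mol higher than counted from the separated molecules. The depth of the complex is no sharp number here: in a double-zeta basis close partners borrow each other's basis functions, and that lowers both the complex and the transition state by a few kcal/mol against the separated molecules.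

Next, keep the geometries and change the method. What does each level give? On the geometries optimised at B3LYP-D3(BJ)/def2-SVP, the saddle point's and those of the minima on both sides, the barrier in electronic energy above the separated molecules in the gas phase comes to 4.5 kcal/mol at B3LYP-D3(BJ)/def2-SVP, 7.4 kcal/mol at B3LYP-D3(BJ)/def2-TZVP, 5.6 kcal/mol at PBE0-D3(BJ)/def2-TZVP and 6.4 kcal/mol at ωB97M-V/def2-TZVP. Compare each with the geometry's own level: going from B3LYP-D3(BJ)/def2-SVP to B3LYP-D3(BJ)/def2-TZVP//B3LYP-D3(BJ)/def2-SVP, in electronic energy in the gas phase, raises the barrier, counted from the separated molecules, by 2.9 kcal/mol. In the same way, going from B3LYP-D3(BJ)/def2-SVP to PBE0-D3(BJ)/def2-TZVP//B3LYP-D3(BJ)/def2-SVP, in electronic energy in the gas phase, raises the barrier, counted from the separated molecules, by 1.1 kcal/mol.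

What about a solvent model? Take the first solvent: going from the gas phase to a conductor-like polarizable continuum model of acetonitrile at B3LYP-D3(BJ)/def2-SVP, in electronic energy, raises the barrier, counted from the separated molecules, by 5.8 kcal/mol, and going from the gas phase to the SMD (solvation model based on density) continuum model of acetonitrile at B3LYP-D3(BJ)/def2-SVP, in electronic energy, raises the barrier, counted from the separated molecules, by 6.5 kcal/mol. Then take the second: going from the gas phase to a conductor-like polarizable continuum model of toluene at B3LYP-D3(BJ)/def2-SVP, in electronic energy, raises the barrier, counted from the separated molecules, by 3.0 kcal/mol, and going from the gas phase to the SMD (solvation model based on density) continuum model of toluene at B3LYP-D3(BJ)/def2-SVP, in electronic energy, raises the barrier, counted from the separated molecules, by 4.4 kcal/mol.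

Where does the step lead? The calculation has a reaction energy of -19.8 kcal/mol in electronic energy between the minima at the two ends of the path at B3LYP-D3(BJ)/def2-SVP in the gas phase. It also has a reaction energy of -28.5 kcal/mol in electronic energy between the minima at the two ends of the path at ωB97M-V/def2-TZVP//B3LYP-D3(BJ)/def2-SVP in the gas phase.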